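Bonds to break in `COc1ccc(-[c:6]2[n:5][n:1](C)[c:3](=O)[o:8]2)cc1>>COc1ccc([C:6]#[N+:5][N-:1]C)cc1.O=[C:3]=[O:8]`: C6-O8 and N1-C3, two in all. As drawn, from left to right, this step is a loss of carbon dioxide from a 1,3,4-oxadiazol-2(3H)-one to a nitrile imine. One molecule stands on the left, two on the right. Bonds to make: every bond in the two products joins atoms that are already bonded in the reactant, so nothing forms between atoms that start apart. What changes on the making side is the order of bonds already there.

The reactant `COc1ccc(-[c:6]2[n:5][n:1](C)[c:3](=O)[o:8]2)cc1` is built on one five-membered ring. Going round it, the ring atoms are C6, N5, N1, C3 and O8, and O8 closes back onto C6. The two nitrogens, N5 and N1, are neighbours. O8 is the ring oxygen and bridges C3 and C6. C3 is a carbonyl carbon: it sits between N1 and O8 and carries an exocyclic oxygen, drawn double. N1 carries a methyl group. N5 carries no substituent and links C6 to N1. C6 carries the aryl group, a benzene ring with a methoxy group para to the point of attachment. None of the five ring atoms bears a hydrogen.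

Breaking C6-O8 and N1-C3 opens the ring at two places and divides it into two fragments. One fragment is C3 with O8 and the carbonyl oxygen, which is `O=[C:3]=[O:8]`: C3-O8 rises to a double bond, and C3 now bears two double bonds to oxygen. The other fragment is the open chain `COc1ccc([C:6]#[N+:5][N-:1]C)cc1`, the nitrile imine. In it, C6 is joined to N5 by a triple bond, N5 bears a formal plus charge and N1 bears a formal minus charge, and the two charges cancel over the molecule.

Both barriers count from the reactant at its lowest located minimum, at B3LYP-D3(BJ)/def2-SVP in the gas phase, with geometries and harmonic frequencies of that level; in this class one molecule passes through the saddle point. Vibrations keep half a quantum each even at absolute zero: the zero-point energy; its change on the way to the saddle point goes into the barrier. A correction of -3.0 kcal/mol leads from 53.3 kcal/mol in electronic energy to 50.3 kcal/mol with zero-point energy. Four in five of 83 counted reactions of the class show a correction from -3.6 kcal/mol to -3.0 kcal/mol, median -3.3 kcal/mol. What to try on a further reaction of the class: take off 3.3 kcal/mol, allow a margin of 0.3 kcal/mol; at least four cases in five stayed inside that. 53.3 kcal/mol less 3.3 kcal/mol leaves 50.0 kcal/mol; computed: 50.3 kcal/mol; the gap, 0.3 kcal/mol, lies inside the margin.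

How often such an estimate holds was counted on some computed cases of the class; for further cases it may hold less often.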